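Four transition states join the same two molecules: what goes with the lower barrier among them?

The diene is `C/[CH:4]=[CH:8]/[CH:5]=[CH2:7]`, with the methyl group on C4 and a methylene end at C7. The alkene is `CO/[CH:6]=[CH:1]/[N+](=O)[O-]`, with the methoxy group on C6 and the nitro group on C1. Whichever way they meet, two new carbon-carbon bonds form and a six-membered ring closes. C5-C8 rises to a double bond, while C7-C5, C8-C4 and C6-C1 each drop to a single bond.

The fork lies in which ends pair up. On the ortho paths C7-C6 and C4-C1 form; the exo ortho reaction in full is `C/[CH:4]=[CH:8]/[CH:5]=[CH2:7].CO/[CH:6]=[CH:1]/[N+](=O)[O-]>>CO[C@@H:6]1[CH2:7][CH:5]=[CH:8][C@H:4](C)[C@H:1]1[N+](=O)[O-]`. In those products the methyl carbon C4 is bonded to the nitro carbon C1, and the methylene carbon C7 to the methoxy carbon C6. On the meta paths C7-C1 and C4-C6 form, and the methyl carbon then stands next to the methoxy carbon. Each pairing goes by two names, exo and endo, and each of the four has its own product: `CO[C@@H]1CC=C[C@H](C)[C@H]1[N+](=O)[O-]` for exo ortho, `CO[C@@H]1CC=C[C@@H](C)[C@H]1[N+](=O)[O-]` for endo ortho, `CO[C@H]1[C@@H](C)C=CC[C@@H]1[N+](=O)[O-]` for exo meta and `CO[C@H]1[C@H]([N+](=O)[O-])CC=C[C@@H]1C` for endo meta.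

Three things are open. How far have the new bonds come at each transition state? How high is each barrier? Which charges on the reacting carbons go with those barriers?

Note for later: the bond orders are of Wiberg's kind, in the IAO basis and the charges are IAO charges, at B3LYP-D3(BJ)/def2-SVP.

Take the ortho pair. The two forming bonds have made 38% of their change in bond order on average at the transition state of the exo ortho path, and at the transition state of the exo ortho path, C7-C6 is further along than C4-C1. On the endo side, the two forming bonds have made 38% of their change in bond order on average at the transition state of the endo ortho path, and C7-C6 is further along than C4-C1 at the transition state of the endo ortho path. The optimised structures carry a synchronicity of 0.66 at the transition state of the exo ortho path and a synchronicity of 0.61 at the transition state of the endo ortho path.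

Now the meta pair. The two forming bonds have made 38% of their change in bond order on average at the transition state of the exo meta path, and the two forming bonds have made 38% of their change in bond order on average at the transition state of the endo meta path. These two structures carry a synchronicity of 0.90 at the transition state of the exo meta path and a synchronicity of 0.95 at the transition state of the endo meta path. The transition state is early in all four paths.

Now the heights. Unless something else is named, an energy here is an electronic energy at ωB97M-V/def2-TZVP on geometries from B3LYP-D3(BJ)/def2-SVP in the gas phase, and a barrier is counted from the separated molecules. The calculation finds a 20.7 kcal/mol barrier in electronic energy above the separated molecules at ωB97M-V/def2-TZVP//B3LYP-D3(BJ)/def2-SVP in the gas phase on the exo ortho path. Next comes a 21.6 kcal/mol barrier in electronic energy above the separated molecules at ωB97M-V/def2-TZVP//B3LYP-D3(BJ)/def2-SVP in the gas phase on the endo ortho path. On the meta side there is a 22.7 kcal/mol barrier in electronic energy above the separated molecules at ωB97M-V/def2-TZVP//B3LYP-D3(BJ)/def2-SVP in the gas phase on the exo meta path. Beside it stands a 22.6 kcal/mol barrier in electronic energy above the separated molecules at ωB97M-V/def2-TZVP//B3LYP-D3(BJ)/def2-SVP in the gas phase on the endo meta path.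

Do the two ortho paths separate? The barrier in electronic energy above the separated molecules at ωB97M-V/def2-TZVP//B3LYP-D3(BJ)/def2-SVP in the gas phase of the endo ortho path and that of the exo ortho path lie 0.9 kcal/mol apart, which counts as about the same. The exo ortho path and the endo ortho path lie too close to name a winner. Keeping exo and crossing the fork, going from the exo ortho path to the exo meta path raises the barrier in electronic energy above the separated molecules at ωB97M-V/def2-TZVP//B3LYP-D3(BJ)/def2-SVP in the gas phase by 2.0 kcal/mol, from 20.7 kcal/mol to 22.7 kcal/mol. Within the meta pair, the barrier in electronic energy above the separated molecules at ωB97M-V/def2-TZVP//B3LYP-D3(BJ)/def2-SVP in the gas phase on the endo meta path, 22.6 kcal/mol, and that on the exo meta path, 22.7 kcal/mol, are about the same. The series as a whole spans a range of 2.0 kcal/mol between the lowest and the highest value of the barrier in electronic energy above the separated molecules at ωB97M-V/def2-TZVP//B3LYP-D3(BJ)/def2-SVP in the gas phase in the series.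

Then the product side, one line each. For the products the calculation has a reaction energy on the exo ortho path of -44.5 kcal/mol in electronic energy between the separate, relaxed molecules of the two sides at ωB97M-V/def2-TZVP//B3LYP-D3(BJ)/def2-SVP in the gas phase. Next comes a reaction energy on the endo ortho path of -43.2 kcal/mol in electronic energy between the separate, relaxed molecules of the two sides at ωB97M-V/def2-TZVP//B3LYP-D3(BJ)/def2-SVP in the gas phase. After that comes a reaction energy on the exo meta path of -43.7 kcal/mol in electronic energy between the separate, relaxed molecules of the two sides at ωB97M-V/def2-TZVP//B3LYP-D3(BJ)/def2-SVP in the gas phase. Next to it stands a reaction energy on the endo meta path of -44.2 kcal/mol in electronic energy between the separate, relaxed molecules of the two sides at ωB97M-V/def2-TZVP//B3LYP-D3(BJ)/def2-SVP in the gas phase.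

Back to the transition states, and to the charges on the alkene carbons. The ortho structures carry C6 with a charge of 0.10 e at the transition state of the exo ortho path and C1 with a charge of -0.18 e. Next come C6 with a charge of 0.10 e at the transition state of the endo ortho path and C1 with a charge of -0.18 e. The meta structures carry C1 with a charge of -0.17 e at the transition state of the exo meta path and C6 with a charge of 0.09 e. Next come C1 with a charge of -0.16 e at the transition state of the endo meta path and C6 with a charge of 0.07 e.

The diene ends are still to look at, C7 at the methylene end and C4 at the methyl end. In rising order of the charge on C7 at the transition state: the endo ortho path, -0.27 e, and the exo ortho path, -0.27 e, about the same; the endo meta path, -0.24 e, and the exo meta path, -0.24 e, about the same. In rising order of the charge on C4 at the transition state: the endo meta path, -0.11 e, and the exo meta path, -0.10 e, about the same; the endo ortho path, -0.06 e, and the exo ortho path, -0.06 e, about the same.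

Does the charge on C7 go along with the barrier?

Among the four paths, in every pair that differs in both, the lower barrier in electronic energy above the separated molecules at ωB97M-V/def2-TZVP//B3LYP-D3(BJ)/def2-SVP in the gas phase goes with the more negative charge on C7 at the transition state.

And the charge on C4?

Among the four paths, in every pair that differs in both, the lower barrier in electronic energy above the separated molecules at ωB97M-V/def2-TZVP//B3LYP-D3(BJ)/def2-SVP in the gas phase goes with the less negative charge on C4 at the transition state.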